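`FC(F)(F)/[CH:5]=[CH:9]/[CH:3]=[CH2:6].O=C1OCC[C:4]1=[CH2:1]`

Both dienes carry their one group on C5, a terminal carbon of the diene. In one member it is a trifluoromethyl group, in the other a methyl group. The other terminal carbon, C6, is a bare methylene end. Both share one dienophile: C1 is its methylene end, and C4 sits in a five-membered ring and is bonded to the ring's carbonyl carbon. The trifluoromethyl member is drawn as `FC(F)(F)/[CH:5]=[CH:9]/[CH:3]=[CH2:6].O=C1OCC[C:4]1=[CH2:1]>>O=C1OCC[C@:4]12[C@H:5](C(F)(F)F)[CH:9]=[CH:3][CH2:6][CH2:1]2`, and the methyl member as `C/[CH:5]=[CH:9]/[CH:3]=[CH2:6].O=C1OCC[C:4]1=[CH2:1]>>C[C@H:5]1[CH:9]=[CH:3][CH2:6][CH2:1][C@:4]12CCOC2=O`. Two bonds form, C6-C1 and C5-C4, so the varied group stands directly on an atom that gains a bond.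

What should that group do to the barrier? The forecaster reasoned that the ester group would make the dienophile the electron-poor partner. It reasoned that the barrier would then depend mainly on how electron-rich the diene was. It thought that a methyl group on C5 would push density into the diene and improve the orbital match. The forecaster argued that a trifluoromethyl group on C5 would do the opposite and would also be a larger group at the carbon that must approach C4. The forecaster concluded that both effects would point one way, with a clearly lower barrier for the methyl member.

Energies are given in electronic energy at ωB97M-V/def2-TZVP//B3LYP-D3(BJ)/def2-SVP in the gas phase and a barrier is counted from the separated molecules, unless something else is named. On the direction of the effect, the blind forecast that the methyl member would have the lower barrier holds: the barrier in electronic energy above the separated molecules at ωB97M-V/def2-TZVP//B3LYP-D3(BJ)/def2-SVP in the gas phase for the trifluoromethyl member, 19.7 kcal/mol, is higher than that for the methyl member, 18.2 kcal/mol. The blind forecast of 4.0 kcal/mol for the gap by which the methyl member would lie below the other, both barriers taken in electronic energy above the separated molecules at ωB97M-V/def2-TZVP//B3LYP-D3(BJ)/def2-SVP in the gas phase, came out 2.5 kcal/mol too large.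

From one member to the other, the barrier in electronic energy above the separated molecules at ωB97M-V/def2-TZVP//B3LYP-D3(BJ)/def2-SVP in the gas phase of the trifluoromethyl member lies 1.5 kcal/mol above that of the methyl member.

How far has each new bond come at the transition state? In each member the reacting atoms form a ring of six atoms, endo. The group stands on C5. The bond to ask about next is C5-C4, with C6-C1 at the other end of the diene. Bond orders are Wiberg bond orders in the IAO basis and charges are IAO charges, at B3LYP-D3(BJ)/def2-SVP. At the transition state of the trifluoromethyl member, C6-C1 is further along than C5-C4. At the transition state of the methyl member, C6-C1 is further along than C5-C4. The transition state is early in both members. The two members are about the same in the share of its change in bond order that C6-C1 has made, the share of its change in bond order that C5-C4 has made, the charge on C6 and the charge on C1, all at the transition state.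

What about the two atoms of C5-C4? On the carbon that carries the group, the charge on C5 at the transition state of the methyl member, -0.09 e, is more positive than that at the transition state of the trifluoromethyl member, -0.20 e. On its partner across the forming bond, the charge on C4 at the transition state of the methyl member, -0.09 e, is more negative than that at the transition state of the trifluoromethyl member, -0.06 e.

Where does the step end? In the products C3-C9 rises to a double bond, while C5-C9, C3-C6 and C1-C4 drop to single bonds, and C4 belongs to both the new six-membered ring and the old five-membered ring. The reaction energy in electronic energy between the separate, relaxed molecules of the two sides at ωB97M-V/def2-TZVP//B3LYP-D3(BJ)/def2-SVP in the gas phase for the methyl member, -45.5 kcal/mol, is lower than that for the trifluoromethyl member, -44.0 kcal/mol.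

How far does the gap hang on the method? The barrier in electronic energy above the separated molecules at B3LYP-D3(BJ)/def2-SVP in the gas phase for the methyl member, 11.1 kcal/mol, and that for the trifluoromethyl member, 11.2 kcal/mol, are about the same.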